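`CC(C)[C:7]#[N+:6][O-:3].OC[C:5]#[CH:9]>>CC(C)[c:7]1[n:6][o:3][cH:9][c:5]1CO`

`CC(C)[C:7]#[N+:6][O-:3].FC(F)(F)[C:5]#[CH:9]>>CC(C)[c:7]1[n:6][o:3][cH:9][c:5]1C(F)(F)F`

As drawn, from left to right, either reaction is a 1,3-dipolar cycloaddition of a nitrile oxide to an alkyne.

What stays the same in the hydroxymethyl member and the trifluoromethyl member is the nitrile oxide: a linear chain of C7, N6 and O3, with an isopropyl group on C7, a formal positive charge on N6 and a formal negative charge on O3. Each member also has a terminal alkyne as its second molecule, with a triple bond between C5 and C9 and a hydrogen on C9. In both reactions two bonds form, C7-C5 and O3-C9. No bond breaks as drawn; C7-N6 and C5-C9, triple in the reactants, are ring bonds in the product. The one group that is changed is the substituent on C5: a hydroxymethyl group in the hydroxymethyl member and a trifluoromethyl group in the trifluoromethyl member. It sits directly on a reacting atom, the alkyne carbon that takes up the new bond to C7. Each product is an isoxazole, a ring of five atoms running O3, N6, C7, C5, C9. The isopropyl group stands on C7, the changed group on the neighbouring C5, and the hydrogen on C9.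

Either member's barrier starts from the separated molecules; the barriers are given in electronic energy, all of them at B3LYP-D3(BJ)/def2-SVP; gaps of 1.0 kcal/mol or less are left uncalled; each structure is the one optimised in the gas phase, with the solvent model added by a single-point calculation.

In the gas phase one finds a barrier of 7.9 kcal/mol for the hydroxymethyl member and of 4.7 kcal/mol for the trifluoromethyl member; the trifluoromethyl member's is the lower by 3.2 kcal/mol.

In a conductor-like polarizable continuum model of toluene the calculation gives 9.8 kcal/mol for the hydroxymethyl member and 6.4 kcal/mol for the trifluoromethyl member: the trifluoromethyl member has the lower barrier, by 3.4 kcal/mol.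

With the change of medium the hydroxymethyl member's barrier moves by +1.9 kcal/mol and the trifluoromethyl member's by +1.7 kcal/mol; taken as the trifluoromethyl member's barrier less the hydroxymethyl member's, the gap is -3.2 kcal/mol in the gas phase and -3.4 kcal/mol in the conductor-like model of toluene, a move of 0.2 kcal/mol.

For the 342 pairs counted in this class, which 234 reactions make up, 1.1 kcal/mol is the median size of a barrier's move and 0.2 kcal/mol that of a gap's; eight of ten gaps move by 0.5 kcal/mol or less; 180 of the pairs have a gap that is called in the gas phase: in the conductor-like model of toluene the order is kept in 162 of these, turned round in none and too close to call in 18; this pair is among those counted.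

As for a further pair of this class, carry the gap over from the gas phase to the conductor-like model of toluene unchanged and allow 0.5 kcal/mol, which covers eight cases of ten; a single barrier is another matter: its median move, 1.1 kcal/mol, is at least twice the gap's, 0.2 kcal/mol; the 0.5 kcal/mol comes from the spread of the gaps' moves and says nothing of the error of the continuum model.

With 0.2 kcal/mol, the move of this pair's gap lies within the allowance of 0.5 kcal/mol; and the order stands: the lower barrier is the trifluoromethyl member's in the gas phase and in the conductor-like model of toluene.

How often such an estimate holds was counted on some computed cases of the class; for further cases it may hold less often.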